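The methoxymethyl member is drawn as `COC[C@@H:5]1[C:1](=O)[CH:9]=[C:2]1OC>>COC/[CH:5]=[C:2](/OC)[CH:9]=[C:1]=O`, and the cyanomethyl member as `CO[C:2]1=[CH:9][C:1](=O)[C@@H:5]1CC#N>>CO/[C:2]([CH:9]=[C:1]=O)=[CH:5]/CC#N`. Taken from left to right as drawn, the one reaction is an electrocyclic ring opening of a cyclobutenone to a vinylketene and so is the other.

Both reactions share the same four reacting carbons, C1, C9, C2 and C5, with an oxygen on C1 and a methoxy group on C2. On the left-hand side of each, these carbons form a four-membered ring: C1 is the ketone carbon, a double bond joins C9 and C2, and C5 is the saturated ring carbon, bonded to C1 and C2 and bearing one hydrogen and the varied group. On the right-hand side of each stands an open chain running C5, C2, C9, C1, with the ketene unit at C1. The C1-C5 bond is lost. C1-C9 rises to a double bond. C2-C5 rises to a double bond. C9-C2 drops to a single bond. The one group changed is the substituent on C5, methoxymethyl in the one member and cyanomethyl in the other. On both sides it stands directly on C5, an atom whose bonds change. In each group a methylene carbon is bonded to C5; two bonds from C5, the methoxymethyl member has the oxygen of a methoxy group and the cyanomethyl member the carbon of a cyano group.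

At neither level is a structure relaxed again: reactants and products stand as optimised at B3LYP-D3(BJ)/def2-SVP; a difference of 1.0 kcal/mol or less is too close to call; above that, the lower reaction energy is the more negative or less positive one; one definition serves both members: right-hand side less left-hand side, taken between the reactant and the product, each at its lowest located minimum; only the level changes; the reaction energies stay electronic and in the gas phase. For the reaction energy at M06-2X/def2-TZVP the calculation returns -0.1 kcal/mol for the methoxymethyl member and 2.0 kcal/mol for the cyanomethyl member: a difference of 2.1 kcal/mol, and the methoxymethyl member lies lower. At ωB97M-V/def2-TZVP the methoxymethyl member shows a reaction energy of 2.5 kcal/mol, the cyanomethyl member one of 4.4 kcal/mol, so that the methoxymethyl member lies 1.9 kcal/mol lower. The difference, the cyanomethyl member's reaction energy less the methoxymethyl member's, is what a formal exchange would cost or give: the cyanomethyl member's reaction forwards together with the methoxymethyl member's backwards. From M06-2X/def2-TZVP to ωB97M-V/def2-TZVP, +2.6 kcal/mol is the shift of the methoxymethyl member's reaction energy and +2.4 kcal/mol that of the cyanomethyl member's; the difference between the two changes by 0.2 kcal/mol, from +2.1 kcal/mol to +1.9 kcal/mol. From 307 reactions of this class 350 pairs were formed and counted: one reaction energy shifts by 2.4 kcal/mol and a pair's difference by 0.3 kcal/mol (median sizes); in eight pairs out of ten the difference changes by 0.6 kcal/mol at most; of 247 pairs with a lower member at M06-2X/def2-TZVP, that member is still the lower at ωB97M-V/def2-TZVP in 229, the other one in none, and the call is too close in 18; that count includes this pair. For a pair of the class that was not counted, take the difference as it stands at M06-2X/def2-TZVP and use that value at ωB97M-V/def2-TZVP: eight pairs out of ten stay within 0.6 kcal/mol; in 229 of the 247 ranked pairs the lower member stays the same; single reaction energies are shifted at least twice as much, 2.4 kcal/mol against 0.3 kcal/mol in the median; the counts compare one setting with the other and give no verdict on either level. This pair: a change of 0.2 kcal/mol in the difference, within the 0.6 kcal/mol that covers eight pairs in ten; the methoxymethyl member stays the lower member, at M06-2X/def2-TZVP and at ωB97M-V/def2-TZVP.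

How often such an estimate holds was counted on some computed cases of the class; for further cases it may hold less often.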